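How far can a class's median stand in for one of its members? I want to test that on one case, and I start with the drawings.

The reactant is `Cc1c(O)n[nH]c1O`, with labels `C[c:2]1[c:6](O)[n:3][nH][c:5]1O`. I see a five-membered ring of three carbons and two nitrogens. C2 bears the methyl group. C6 and C5 each bear a hydroxyl group. N3 is bonded to C6 and to the ring nitrogen that carries a hydrogen, and that nitrogen is bonded to C5. So N3 and C5 sit across that one nitrogen from each other, unbonded.

The product is `CC1=C(O)N2N[C@@]12O`, with labels `C[C:2]1=[C:6](O)[N:3]2N[C@:5]21O`. Here C5-N3 forms. That is the one new bond, and I find no bond that breaks. The new bond closes a small ring out of C5, N3 and the nitrogen between them, so the product is bicyclic. At the transition state the reacting atoms C5 and N3 form a ring of three atoms with the bridging nitrogen.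

Now I need a yardstick. What makes this reaction one of a class, and over which reactions is the class counted?

The members of the class share this much: C5-N3 forms, and C5-C2 and C6-C2 and C6-N3 change their bond order, from one reactant molecule, in the RGD1 data set, computed anew at B3LYP-D3(BJ)/def2-SVP. Nothing else is shared by rule. The numbers of the class are counted over the 43 reactions of this class from the RGD1 data set that we have computed anew, each with a path of our own that joins its two ends.

Before I lean on the card, I ask how close it comes over its own members. I fix the convention for energies: barriers are counted from the minimum at the reactant end of the path; unless something else is named they are given in electronic energy, in the gas phase, at ωB97M-V/def2-TZVP//B3LYP-D3(BJ)/def2-SVP. The test of the card yields a mean absolute error of 6.6 kcal/mol for the card's own estimate of the barrier in electronic energy (the median of the other members), each member left out in turn. Counted another way, for 23% of the members the left-out estimate lies within two kcal/mol of the calculated barrier.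

I keep that in mind and move on. Where does the class lie? Its anchor is a median barrier of the class of 95.5 kcal/mol in electronic energy above the minimum at the reactant end of the path. The spread around it runs from a 10th-percentile barrier of the class of 81.3 kcal/mol to a 90th-percentile barrier of the class of 104.3 kcal/mol.

Next step: use the card on my case. What does it say, and how does that compare with the calculation? Here the class card's estimate of 95.5 kcal/mol for the barrier in electronic energy above the minimum at the reactant end of the path at ωB97M-V/def2-TZVP//B3LYP-D3(BJ)/def2-SVP in the gas phase, made without this reaction, came out 8.5 kcal/mol too high.

Now the case's own energies. For this ring closure the calculation finds an 87.0 kcal/mol barrier in electronic energy above the minimum at the reactant end of the path at ωB97M-V/def2-TZVP//B3LYP-D3(BJ)/def2-SVP in the gas phase. Where does the path end? The bicyclic product comes with a reaction energy of 73.6 kcal/mol in electronic energy between the minima at the two ends of the path at ωB97M-V/def2-TZVP//B3LYP-D3(BJ)/def2-SVP in the gas phase. As for where the saddle point lies along the path, this is a central transition state.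

The lengths remain. How long is the forming bond when the class passes its saddle points? The card has a median C5-N3 length of 1.88 Å at the transition states of the class and a 90th-percentile C5-N3 length of 1.91 Å. I apply it to my case again, and the class card's estimate of 1.88 Å for C5-N3 at the transition state, made without this reaction, came out 0.05 Å too long. The optimised saddle point of this reaction itself has C5-N3 at 1.83 Å at the transition state.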